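Which bonds change between the labelled atoms in the reaction `C[Si:4](C)(C)[CH2:5][C:9](c1cc(F)cc(F)c1)=[O:7]>>C[Si:4](C)(C)[O:7][C:9](c1cc(F)cc(F)c1)=[CH2:5]`, and what does each reacting atom carry on either side of the arrow? The molecule on the left is a ketone, with C9 as the carbonyl carbon and O7 as its oxygen. Besides the double bond to O7, C9 carries a benzene ring and a single bond to C5. That benzene ring bears two fluorine atoms, each meta to the ring carbon attached to C9. C5 is a methylene carbon with two hydrogens, and its remaining bond goes to Si4. Si4 is the silicon of a trimethylsilyl group and carries three methyl groups. O7 is bonded to C9 alone, and C5 and O7 are both attached to C9, which gives the chain C5, C9, O7 with silicon at its carbon end. Neither side of the arrow shows a formal charge, and the two structures are isomers. The step drawn here, read from left to right, is a 1,3-shift of a silyl group from carbon to oxygen. Four bonds change in this step. Si4-O7 forms and Si4-C5 breaks. C5-C9 rises to a double bond, and C9-O7 drops to a single bond. What is new in the product, `[CH2:5]=[C:9]([O:7][Si:4](C)(C)C)c1cc(F)cc(F)c1`, is a silyl enol ether unit: O7 now bears Si4 as well as C9, C5 is a methylene end doubly bonded to C9, and C9 bears the difluorophenyl ring, C5 and O7. Electronic energies in the gas phase, barriers from the reactant at its lowest located minimum; both levels on geometries from B3LYP-D3(BJ)/def2-SVP. This step's barrier reads 33.0 kcal/mol at B3LYP/def2-SVP and 34.2 kcal/mol at B3LYP-D3(BJ)/def2-SVP, a move by +1.2 kcal/mol. Eight of ten of the 118 steps of its class computed alike show a move between -0.1 kcal/mol and +1.7 kcal/mol, with a median of +1.0 kcal/mol: this step lies inside that span. In eight of ten or more of these steps the class's median, added to the barrier at B3LYP/def2-SVP, gave the barrier at B3LYP-D3(BJ)/def2-SVP to within 1.1 kcal/mol: on a next step of the class computed alike allow for that much. For this step too the sum came within the allowance: 34.0 kcal/mol, 0.2 kcal/mol from its barrier at B3LYP-D3(BJ)/def2-SVP; with nothing added the two barriers lie 1.2 kcal/mol apart; this step is itself among the 118 steps counted.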